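Let us begin at the board with what the drawing gives us. Here is the cyanomethyl member as a whole: `N#CC[C:4]#[N+:8][S-:7].CC[C:5](C=O)=[CH2:3]>>CC[C@:5]1(C=O)[C:4](CC#N)=[N:8][S:7][CH2:3]1`. On one side stands the alkene `[CH2:3]=[C:5](C=O)CC`. Its C5 bears an ethyl group and a formyl group, and its double bond runs to C3, an unsubstituted methylene end. On the other side stands `N#CC[C:4]#[N+:8][S-:7]`, a linear chain of three atoms with a positive N8 in the middle, a negative S7 at one end and C4 at the other. C4 carries the cyanomethyl group.

Now we draw the connections. C4 bonds to C5 and S7 bonds to C3, so two new bonds form. C5-C3 drops to a single bond. C4-N8, a triple bond as drawn on the left, stands as a double bond on the right. The product `CC[C@@]1(C=O)CSN=C1CC#N` is a five-membered ring holding one sulfur and one nitrogen, with the ethyl and formyl groups both on one ring carbon.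

The alkene stays the same through all four members, and only the group on C4 changes. Alongside the cyanomethyl reactant we write `FC(F)[C:4]#[N+:8][S-:7]` for the difluoromethyl member, `C[C:4]#[N+:8][S-:7]` for the methyl member and `[CH:4]#[N+:8][S-:7]` for the hydrogen member. Let us sort them as drawn. Three members put a carbon on C4, and the hydrogen member puts a hydrogen there. Of those three carbons, the one in the methyl member bears only hydrogens, the one in the difluoromethyl member bears two fluorines, and the one in the cyanomethyl member bears a cyano group. In every member the varied group stands one bond from the carbon that meets C5, the atom with the ethyl and formyl groups.

Before any number goes up, we retell what a forecaster made of these structures. The forecaster reasoned that the enal would be the electron-poor partner and would want an electron-rich dipole. It also reasoned that the size of a group on C4 would cost energy at the forming C4-C5 bond. Hydrogen would add no size and would leave the dipole as it stands, so it should give the lowest barrier. The forecaster judged that methyl would donate mildly and that its size would slightly outweigh that help, so methyl should come second. The cyanomethyl group was expected to withdraw electron density through its cyano group and to add size too, so it should come third. The forecaster expected that difluoromethyl would deplete the dipole most and bring comparable size, so it should carry the highest barrier.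

Now we need energies. What follows is electronic energy at ωB97M-V/def2-TZVP on geometries from B3LYP-D3(BJ)/def2-SVP in the gas phase wherever nothing else is named, with each barrier counted from the separated molecules.

The barriers come next. The blind forecast that the barriers would rise in the order the hydrogen member, the methyl member, the cyanomethyl member and the difluoromethyl member does not hold: in rising order of the barrier in electronic energy above the separated molecules at ωB97M-V/def2-TZVP//B3LYP-D3(BJ)/def2-SVP in the gas phase: the cyanomethyl member, 1.2 kcal/mol; the difluoromethyl member, 3.3 kcal/mol, and the methyl member, 4.2 kcal/mol, about the same; the hydrogen member, 5.9 kcal/mol. These values cover a range of 4.7 kcal/mol between the lowest and the highest value of the barrier in electronic energy above the separated molecules at ωB97M-V/def2-TZVP//B3LYP-D3(BJ)/def2-SVP in the gas phase in the series. Beside it we write a range of 5.3 kcal/mol between the lowest and the highest value of the barrier in electronic energy above the separated molecules at B3LYP-D3(BJ)/def2-SVP in the gas phase in the series.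

Does the reaction energy go along with the barrier here? In the calculation, in rising order of the reaction energy in electronic energy between the separate, relaxed molecules of the two sides at ωB97M-V/def2-TZVP//B3LYP-D3(BJ)/def2-SVP in the gas phase: the difluoromethyl member, -55.7 kcal/mol; the cyanomethyl member, -52.5 kcal/mol; the hydrogen member, -47.9 kcal/mol; the methyl member, -45.1 kcal/mol. Among the four members, in three of the five pairs that differ in both, the lower barrier in electronic energy above the separated molecules at ωB97M-V/def2-TZVP//B3LYP-D3(BJ)/def2-SVP in the gas phase goes with the lower reaction energy between the separate, relaxed molecules of the two sides, in the other two with the higher: the two do not go one way together.

We turn now to the transition state itself, and one convention goes on the board. Charges are IAO charges and bond orders are Wiberg bond orders in the IAO basis, at B3LYP-D3(BJ)/def2-SVP. The transition state is early in all four members. How far have the forming bonds come by then? The two forming bonds have made 29% of their change in bond order on average at the transition state of the cyanomethyl member, and the two forming bonds have made 29% of their change in bond order on average at the transition state of the difluoromethyl member. Likewise, the two forming bonds have made 29% of their change in bond order on average at the transition state of the hydrogen member, and the two forming bonds have made 32% of their change in bond order on average at the transition state of the methyl member.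

How evenly do the bonds change? For three members we find a synchronicity of 0.80 at the transition state of the cyanomethyl member, a synchronicity of 0.84 at the transition state of the difluoromethyl member and a synchronicity of 0.79 at the transition state of the methyl member. The remaining member comes in with a synchronicity of 0.87 at the transition state of the hydrogen member.

Now the charges, atom by atom, with the members side by side. We start on the alkene, at its methylene end. There the calculation places C3 with a charge of -0.26 e at the transition state of the cyanomethyl member, C3 with a charge of -0.27 e at the transition state of the difluoromethyl member and C3 with a charge of -0.27 e at the transition state of the methyl member. Next to these we write C3 with a charge of -0.26 e at the transition state of the hydrogen member.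

Then we cross to the sulfur end of the chain. The structures have S7 with a charge of 0.10 e at the transition state of the cyanomethyl member, S7 with a charge of 0.12 e at the transition state of the difluoromethyl member and S7 with a charge of 0.08 e at the transition state of the methyl member. The fourth entry is S7 with a charge of 0.07 e at the transition state of the hydrogen member.

That leaves the atom that carries the varied group. Here the optimised structures have C4 with a charge of 0.13 e at the transition state of the cyanomethyl member, C4 with a charge of 0.07 e at the transition state of the difluoromethyl member and C4 with a charge of 0.15 e at the transition state of the methyl member. Beside them stands C4 with a charge of -0.03 e at the transition state of the hydrogen member.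

Does the charge on C4 go along with the barrier here?

Among the four members, in every pair that differs in both, the lower barrier in electronic energy above the separated molecules at ωB97M-V/def2-TZVP//B3LYP-D3(BJ)/def2-SVP in the gas phase goes with the more positive charge on C4 at the transition state; in one further pair the barrier differs though that charge does not.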